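Problem. Butatriene and acetamide combine in one step: `C=[C:3]=[C:4]=C.C[C:5](=O)[NH2:8]>>C=[C:3]([C:4](=C)[NH2:8])[C:5](C)=O`. How high is the barrier, and what are the lengths of C5-C3, N8-C4 and C5-N8 at the transition state? The answer is wanted in the following convention.

The RGD1 data set gives the saddle point and the energies: electronic energies at B3LYP-D3/TZVP in the gas phase, each side as the set optimised it, each molecule on its own. Ours, on the set's geometries, are the bond orders (Wiberg, IAO basis) and the IAO charges, at B3LYP-D3(BJ)/def2-SVP. The set assigned the saddle point to this reaction with a trained classifier, and it reports no path followed from it at a DFT level.

Solution. Read the drawn structures side by side. In the reactants C5 is the carbonyl carbon of the amide and carries N8, while C3 and C4 are the two inner carbons of the cumulene. In the product C5 is bonded to C3 and N8 is bonded to C4. So C5-C3 forms, N8-C4 forms and C5-N8 breaks. In the drawn structures C4-C3 drops to a single bond. The four reacting atoms make a ring of four at the saddle point.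

How high is the climb? The forecaster reasoned that adding a single bond over a carbon-carbon double bond through four centres should demand heavy distortion. It thought the amide bond would be costly to break, since the carbonyl and amino groups should give up their mutual conjugation. The forecaster argued that the energy-rich cumulene and a conjugated product should offer some relief. The calculation gives a 53.7 kcal/mol barrier above the separate reactants. On the height: the blind forecast of 46.0 kcal/mol for the barrier came out 7.7 kcal/mol too low. For the whole step the calculation gives a -26.9 kcal/mol reaction energy. The way back has a reverse barrier of 80.6 kcal/mol above the product.

How far has each bond come? The forecaster expected the amide bond to be strongly stretched at the saddle point, and it expected the new carbon-carbon bond to be still long. The forecaster pictured the nitrogen transfer somewhat ahead of carbon-carbon bond formation. The saddle point of the calculation shows 1.80 Å for C5-C3 and 2.13 Å for N8-C4 and 1.54 Å for C5-N8 at the transition state. On the new carbon-carbon bond: the forecast of 2.15 Å for C5-C3 came out 0.35 Å too long. On the amide bond: the forecast of 1.85 Å for C5-N8 came out 0.31 Å too long. On the shares of change: C5-C3 has made 54% of its change in bond order, and C5-N8 has made 31% of its change in bond order. For the nitrogen contact, N8-C4 has made 28% of its change in bond order. The guess that the nitrogen transfer would be ahead of carbon-carbon bond formation did not hold.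

In short: a barrier of 53.7 kcal/mol above the separate reactants at B3LYP-D3/TZVP; C5-C3 at 1.80 Å and N8-C4 at 2.13 Å and C5-N8 at 1.54 Å at the transition state.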